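Start with the drawing, `CO[C:2](=O)[C@@:1]1(C)[CH:3]=[CH:6][C:9](c2cc(F)cc(F)c2)=[CH:7]1>>CO[C:2](=O)[C@@H:3]1[C:1](C)=[CH:7][C:9](c2cc(F)cc(F)c2)=[CH:6]1`, the 3,5-difluorophenyl member. The ring has five carbons and two double bonds. C1 carries a methyl group and the ester group, and the ester carbon C2 moves from C1 to the neighbouring ring atom C3, which carries a hydrogen. C2-C3 forms and C2-C1 breaks. C1-C7 rises to a double bond, as does C6-C9, while C3-C6 and C9-C7 drop to single bonds. The isopropoxy member, `CO[C:2](=O)[C@:1]1(C)[CH:3]=[CH:6][C:9](OC(C)C)=[CH:7]1`, has the same ring, the same methyl group and the same ester group. The one change is the group on C9. C9 is joined to C6 and C7, and it lies two ring bonds from C1 and two from C3. The varied group therefore sits neither on a reacting atom nor next to one.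

The forecaster pictured the ester carbon as electron poor at the transition state. It reasoned that the five ring carbons would take on partly negative character. It expected a group that takes up negative charge on the ring to lower the barrier. It expected the 3,5-difluorophenyl group to do this through conjugation and its two fluorine atoms. It expected the isopropoxy group to push electron density into the ring through its oxygen lone pair, which should work against that charge. The forecaster concluded that the 3,5-difluorophenyl member would have the lower barrier, and it guessed a figure for the gap.

Barriers are counted from the reactant at its lowest located minimum; unless something else is named they are given in electronic energy, in the gas phase, at ωB97M-V/def2-TZVP//B3LYP-D3(BJ)/def2-SVP. The blind forecast that the 3,5-difluorophenyl member would have the lower barrier holds: the barrier in electronic energy above the reactant at its lowest located minimum at ωB97M-V/def2-TZVP//B3LYP-D3(BJ)/def2-SVP in the gas phase for the isopropoxy member, 32.2 kcal/mol, is higher than that for the 3,5-difluorophenyl member, 30.6 kcal/mol. On the size of the gap, the blind forecast of 2.0 kcal/mol for the gap by which the 3,5-difluorophenyl member would lie below the other, both barriers taken in electronic energy above the reactant at its lowest located minimum at ωB97M-V/def2-TZVP//B3LYP-D3(BJ)/def2-SVP in the gas phase, came out 0.4 kcal/mol too large, which counts as a hit. Set side by side in the calculation, the barrier in electronic energy above the reactant at its lowest located minimum at ωB97M-V/def2-TZVP//B3LYP-D3(BJ)/def2-SVP in the gas phase of the isopropoxy member lies 1.6 kcal/mol above that of the 3,5-difluorophenyl member.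

Now the transition state of each member. By bond order is meant the Wiberg bond order in the IAO basis, by charge the IAO charge, at B3LYP-D3(BJ)/def2-SVP. How far has C2-C3 come, how far has C2-C1 gone, and what charge sits on C2, C1 and C3? The two members are about the same in the share of its change in bond order that C2-C3 has made, the share of its change in bond order that C2-C1 has made, the charge on C2, the charge on C1 and the charge on C3, all at the transition state. Where on the path does the saddle point sit? The transition state is central in both members.

In each product, C3 carries the ester group and a hydrogen, and C1 keeps its methyl group. For the step as a whole, the reaction energy in electronic energy between the separate, relaxed molecules of the two sides at ωB97M-V/def2-TZVP//B3LYP-D3(BJ)/def2-SVP in the gas phase for the 3,5-difluorophenyl member, -3.2 kcal/mol, and that for the isopropoxy member, -3.3 kcal/mol, are about the same. Going back to the level that supplied the geometries, the barrier in electronic energy above the reactant at its lowest located minimum at B3LYP-D3(BJ)/def2-SVP in the gas phase for the 3,5-difluorophenyl member, 28.2 kcal/mol, and that for the isopropoxy member, 29.0 kcal/mol, are about the same.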